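`COC[N:3]=[N+:1]=[N-:4].c1coc([C:5]#[CH:2])c1`

One place on the azide changes from member to member: the group on N3. Six groups are tried there: methoxymethyl, pentafluorophenyl, isopropyl, vinyl, ethyl and allyl. Everything else stays put, and the partner is always the same furan alkyne, `C#Cc1ccco1`. As a synthetic chemist I want to see the drawing before any number, so here is the methoxymethyl case: `COC[N:3]=[N+:1]=[N-:4].c1coc([C:5]#[CH:2])c1>>COC[n:3]1[n:1][n:4][c:5](-c2ccco2)[cH:2]1`.

Read the drawing from left to right. The azide is a chain of three nitrogens, N3, N1 and N4, with the group on N3 and nothing on N4. The alkyne has hydrogen on C2 and the furan on C5. Two bonds form, N3-C2 and N4-C5, and no bond is drawn as breaking. Each product carries a new five-membered ring made of three nitrogens and two carbons, with the furan hanging from it as a side group.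

The group that varies is attached directly to N3, one of the atoms that takes up a new bond. The six fall into two sets by the carbon attached to N3. In the pentafluorophenyl azide, `[N-]=[N+]=Nc1c(F)c(F)c(F)c(F)c1F`, that carbon belongs to a six-membered ring with five fluorines around it. In the vinyl azide, `C=CN=[N+]=[N-]`, it belongs to a double bond. In the other four it is a saturated carbon. That carbon bears an oxygen in methoxymethyl, two methyl groups in isopropyl and one in ethyl, and in allyl the double bond begins on the next carbon along.

How high is the climb for each azide, and what else changes along with it? To put numbers on this, energies are given in electronic energy at ωB97M-V/def2-TZVP//B3LYP-D3(BJ)/def2-SVP in the gas phase and a barrier is counted from the separated molecules, unless something else is named. Taking the ring azide beside the ether azide, the barrier in electronic energy above the separated molecules at ωB97M-V/def2-TZVP//B3LYP-D3(BJ)/def2-SVP in the gas phase for the methoxymethyl member, 17.8 kcal/mol, and that for the pentafluorophenyl member, 17.1 kcal/mol, are about the same. Two of the groups attached through a saturated carbon make the next pair: the barrier in electronic energy above the separated molecules at ωB97M-V/def2-TZVP//B3LYP-D3(BJ)/def2-SVP in the gas phase for the ethyl member, 18.2 kcal/mol, and that for the allyl member, 17.9 kcal/mol, are about the same. Then a saturated carbon on N3 meets a double-bond carbon: the barrier in electronic energy above the separated molecules at ωB97M-V/def2-TZVP//B3LYP-D3(BJ)/def2-SVP in the gas phase for the isopropyl member, 18.0 kcal/mol, is lower than that for the vinyl member, 19.3 kcal/mol. Over all six members the barriers cover a range of 2.2 kcal/mol between the lowest and the highest value of the barrier in electronic energy above the separated molecules at ωB97M-V/def2-TZVP//B3LYP-D3(BJ)/def2-SVP in the gas phase in the series.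

Each azide also has its overall energy change on going to the ring product. The calculation puts a reaction energy of -76.3 kcal/mol in electronic energy between the separate, relaxed molecules of the two sides at ωB97M-V/def2-TZVP//B3LYP-D3(BJ)/def2-SVP in the gas phase for the methoxymethyl member, beside a reaction energy of -72.2 kcal/mol in electronic energy between the separate, relaxed molecules of the two sides at ωB97M-V/def2-TZVP//B3LYP-D3(BJ)/def2-SVP in the gas phase for the pentafluorophenyl member. Next stand a reaction energy of -76.9 kcal/mol in electronic energy between the separate, relaxed molecules of the two sides at ωB97M-V/def2-TZVP//B3LYP-D3(BJ)/def2-SVP in the gas phase for the isopropyl member and a reaction energy of -74.3 kcal/mol in electronic energy between the separate, relaxed molecules of the two sides at ωB97M-V/def2-TZVP//B3LYP-D3(BJ)/def2-SVP in the gas phase for the vinyl member. The remaining pair is a reaction energy of -77.4 kcal/mol in electronic energy between the separate, relaxed molecules of the two sides at ωB97M-V/def2-TZVP//B3LYP-D3(BJ)/def2-SVP in the gas phase for the ethyl member and a reaction energy of -77.0 kcal/mol in electronic energy between the separate, relaxed molecules of the two sides at ωB97M-V/def2-TZVP//B3LYP-D3(BJ)/def2-SVP in the gas phase for the allyl member. Does the reaction energy go along with the barrier here?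

Among the six members, in four of the six pairs that differ in both, the lower barrier in electronic energy above the separated molecules at ωB97M-V/def2-TZVP//B3LYP-D3(BJ)/def2-SVP in the gas phase goes with the lower reaction energy between the separate, relaxed molecules of the two sides, in the other two with the higher: the two do not go one way together.

Now the distance between N4 and C5. The optimised structures rank the six in rising order of the length of N4-C5 at the transition state: the pentafluorophenyl member, 2.16 Å; the vinyl member, 2.23 Å; the methoxymethyl member, 2.27 Å, and the allyl member, 2.28 Å, and the ethyl member, 2.28 Å, and the isopropyl member, 2.29 Å, about the same. Does that distance go along with the barrier here?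

Among the six members, in four of the six pairs that differ in both, the lower barrier in electronic energy above the separated molecules at ωB97M-V/def2-TZVP//B3LYP-D3(BJ)/def2-SVP in the gas phase goes with the longer N4-C5 distance at the transition state, in the other two with the shorter: the two do not go one way together.

Now the bonds and the charges. The bond orders are of Wiberg's kind, in the IAO basis and the charges are IAO charges, at B3LYP-D3(BJ)/def2-SVP.

N3 carries the group, so its charge is the next thing to look at. The optimised structures carry a charge of -0.22 e on N3 at the transition state of the methoxymethyl member, a charge of -0.17 e on N3 at the transition state of the pentafluorophenyl member and a charge of -0.19 e on N3 at the transition state of the isopropyl member. Alongside these stand a charge of -0.16 e on N3 at the transition state of the vinyl member, a charge of -0.19 e on N3 at the transition state of the ethyl member and a charge of -0.19 e on N3 at the transition state of the allyl member.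

How evenly do the two new bonds come in? The calculation has a synchronicity of 0.92 at the transition state of the methoxymethyl member, a synchronicity of 0.96 at the transition state of the pentafluorophenyl member and a synchronicity of 0.91 at the transition state of the isopropyl member. The other three members show a synchronicity of 0.97 at the transition state of the vinyl member, a synchronicity of 0.92 at the transition state of the ethyl member and a synchronicity of 0.93 at the transition state of the allyl member. Turning back to the two azides with a double-bond or ring carbon on N3, N4-C5 and N3-C2 are about equally far along at the transition state of the pentafluorophenyl member, and at the transition state of the vinyl member, N3-C2 and N4-C5 are about equally far along.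

How much of the bond making is done at that point? The transition state is early in all six members, and on average the two forming bonds stand at 23% of their change in bond order at the transition state of the pentafluorophenyl member. For the ether azide, on average the two forming bonds stand at 22% of their change in bond order at the transition state of the methoxymethyl member.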